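`COC[C:4]1([C:9](=O)[N:1]=[N+:2]=[N-:5])CC1>>COC[C:4]1([N:1]=[C:9]=O)CC1.[N:2]#[N:5]`

`O=[C:9]([N:1]=[N+:2]=[N-:5])[C:4]1(c2cccc(Cl)c2)CC1>>[N:5]#[N:2].O=[C:9]=[N:1][C:4]1(c2cccc(Cl)c2)CC1`

Read from left to right, both reactions drawn here are of one class: each is a Curtius rearrangement.

The methoxymethyl member and the 3-chlorophenyl member share the same reacting core. Each starting molecule is an acyl azide: the carbonyl carbon C9 bears an oxygen and a chain of three nitrogens, N1, N2 and N5, with N1 bonded to C9. Each starting molecule also carries a three-membered carbon ring. One carbon of that ring, C4, holds the acyl azide through its bond to C9.

The bond changes are the same in both reactions. One bond forms and two break: C4-N1 forms, C4-C9 breaks and N1-N2 breaks. The C9-N1 bond rises to a double bond. N2 and N5 leave as a nitrogen molecule, held by a triple bond. The other product is an isocyanate, in which N1 stands between C4 and C9 and C9 keeps its double bond to oxygen. The ring stays closed.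

The one group that differs stands directly on C4, the atom at which a bond forms and a bond breaks. In the methoxymethyl member, C4 bears a methylene carbon that carries a methoxy group, an open chain with one ether oxygen. In the 3-chlorophenyl member, C4 bears a benzene ring through one of its carbons, with a chlorine at the meta position. Each group passes unchanged into the isocyanate.

A gap is called only where it is larger than 1.0 kcal/mol; the level B3LYP-D3(BJ)/def2-SVP and the gas phase apply to every barrier here; the two barriers have the same kind of zero: the reactant at its lowest located minimum; one set of geometries, from B3LYP-D3(BJ)/def2-SVP, serves both kinds of energy, and the harmonic frequencies come from there too; for the free energies every molecule counts as an ideal gas at 1 atm and 298.15 K.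

In electronic energy the barrier is 41.2 kcal/mol for the methoxymethyl member and 38.3 kcal/mol for the 3-chlorophenyl member: the two lie 2.9 kcal/mol apart, and the 3-chlorophenyl member has the lower barrier.

The barriers in free energy are 37.4 kcal/mol for the methoxymethyl member and 34.7 kcal/mol for the 3-chlorophenyl member, a gap of 2.7 kcal/mol with the 3-chlorophenyl member as the lower.

The barriers move by -3.8 kcal/mol for the methoxymethyl member and by -3.6 kcal/mol for the 3-chlorophenyl member between electronic energy and free energy; the gap, the 3-chlorophenyl member's barrier less the methoxymethyl member's, goes from -2.9 kcal/mol to -2.7 kcal/mol: a move of 0.2 kcal/mol.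

Across 297 counted pairs of 203 reactions in this class, the same change of the kind of energy moves a barrier by 3.7 kcal/mol in the median and a pair's gap by 0.4 kcal/mol, sizes without sign; eight of ten gaps move by 0.6 kcal/mol or less; of the 146 pairs whose gap is called in electronic energy, the order in free energy is the same in 126, the reverse in none and too close to call in 20; this pair is among those counted.

When a further pair of the class is taken up, what the gap is in electronic energy serves as the estimate in free energy, and eight of ten stay within 0.6 kcal/mol of that; a single barrier is another matter: its median move, 3.7 kcal/mol, is at least twice the gap's, 0.4 kcal/mol; how true the harmonic treatment is lies outside these numbers.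

Here the gap moves by 0.2 kcal/mol, which is within the allowance of 0.6 kcal/mol; the pair's order holds: the 3-chlorophenyl member has the lower barrier in electronic energy and in free energy.

How often such an estimate holds was counted on some computed cases of the class; for further cases it may hold less often.

On the same geometries the more reliable ωB97M-V/def2-TZVP gives electronic barriers of 32.3 kcal/mol for the methoxymethyl member and 30.6 kcal/mol for the 3-chlorophenyl member.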